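`C[C:1]#[N+:8][S-:6].CC(C)(C)[C:9]#[CH:3]>>CC(C)(C)[c:9]1[c:1](C)[n:8][s:6][cH:3]1`

`Clc1ccccc1[C:1]#[N+:8][S-:6].CC(C)(C)[C:9]#[CH:3]>>CC(C)(C)[c:9]1[c:1](-c2ccccc2Cl)[n:8][s:6][cH:3]1`

Taken from left to right as drawn, each of the two reactions is a 1,3-dipolar cycloaddition of a nitrile sulfide to an alkyne.

The methyl member and the 2-chlorophenyl member share one alkyne on the left-hand side: its triple bond joins C9, which carries a tert-butyl group, to C3, which carries a hydrogen. They also share the reacting end of the other left-hand molecule, in which C1 is triple-bonded to N8 and N8 is bonded to S6, with a formal positive charge on N8 and a formal negative charge on S6.

The right-hand side of each reaction is one neutral molecule holding a five-membered ring. Its ring atoms are C1, N8, S6, C3 and C9. Two bonds form, C1-C9 and S6-C3, and they close that ring. No bond between these atoms breaks as drawn: C1-N8 and C9-C3 are triple bonds on the left-hand side and ring bonds on the right-hand side, and the formal charges on N8 and S6 are gone.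

The one group that is changed sits on C1: a methyl group in the methyl member, a 2-chlorophenyl group in the 2-chlorophenyl member. It is attached to C1 on both sides, and C1 is an atom whose bonds change. On the right-hand side C1 stands between N8 and C9. In the 2-chlorophenyl member, the chlorine stands on the carbon of the benzene ring next to the carbon bonded to C1.

A difference of 1.0 kcal/mol or less is too close to call; above that, the lower reaction energy is the more negative or less positive one; structures are not part of the comparison: reactants and products are the gas-phase ones in both media; both reaction energies are defined alike: the difference between the separate, relaxed molecules of the two sides, with the left-hand side subtracted; the four reaction energies are electronic energies, computed at B3LYP-D3(BJ)/def2-SVP.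

For the reaction energy in the gas phase the calculation returns -76.7 kcal/mol for the methyl member and -75.1 kcal/mol for the 2-chlorophenyl member, so that the methyl member lies 1.6 kcal/mol lower.

The methyl member has a reaction energy of -73.9 kcal/mol in a conductor-like polarizable continuum model of toluene, the 2-chlorophenyl member one of -73.9 kcal/mol, one and the same value to the tenth: no lower member is named.

On paper, the 2-chlorophenyl member's reaction forwards and the methyl member's backwards add up to an exchange, whose energy is the 2-chlorophenyl member's reaction energy less the methyl member's.

From the gas phase to the conductor-like model of toluene, +2.8 kcal/mol is the shift of the methyl member's reaction energy and +1.2 kcal/mol that of the 2-chlorophenyl member's; the difference was +1.6 kcal/mol and becomes 0.0 kcal/mol: a change of 1.6 kcal/mol.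

The count for this class covers 434 pairs built from 325 reactions: signs aside, the median is 1.8 kcal/mol for a reaction energy's shift and 0.2 kcal/mol for a difference's change, and 0.5 kcal/mol bounds the change in eight pairs out of ten; ranking is possible in the gas phase for 229 pairs: in the conductor-like model of toluene the ranking comes out the same in 209, opposite in none, too close to call in 20; this pair was itself counted for the class.

For one more pair from the class, take the difference in the conductor-like model of toluene to be its value in the gas phase: within 0.5 kcal/mol of that value eight times out of ten; the ranking is kept in 209 of 229 ranked pairs; one reaction energy alone shifts by 1.8 kcal/mol in the median, at least double the 0.2 kcal/mol of a difference; the counts compare one setting with the other and give no verdict on the continuum model.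

Carried over unchanged, this pair's difference would be off by 1.6 kcal/mol, outside the 0.5 kcal/mol allowed; in the gas phase the lower reaction energy belongs to the methyl member; in the conductor-like model of toluene the call is too close.

How often such an estimate holds was counted on some computed cases of the class; for further cases it may hold less often.

With the geometries unchanged, a better level, ωB97M-V/def2-TZVP, gives gas-phase reaction energies of -81.8 kcal/mol for the methyl member and -83.0 kcal/mol for the 2-chlorophenyl member. By those values the 2-chlorophenyl member has the lower reaction energy, the reverse of the order found above. In toluene, by the same solvent shifts as above, they become -79.0 kcal/mol for the methyl member and -81.8 kcal/mol for the 2-chlorophenyl member, so there the 2-chlorophenyl member has the lower reaction energy.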